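`C[C:7](C)=[C:8]=O.C1[CH:6]=[CH:3]1`

Two bonds have to be made: C7-C3 forms and C8-C6 forms. None is marked as broken. I start from that.

The partners are `C[C:7](C)=[C:8]=O` and `C1[CH:6]=[CH:3]1`. C7 carries two methyl groups and is doubly bonded to C8. C8 is also doubly bonded to oxygen. In the other molecule C6 and C3 share the double bond of a three-membered ring.

Now I join them. C7 goes to C3, C8 goes to C6. C7-C8 drops to a single bond. C6-C3 drops to a single bond. C7, C8, C6 and C3 now make up a four-membered ring, fused to the three-membered one along C6-C3. The carbonyl stays on C8. The product is `C[C:7]1(C)[C:8](=O)[C@@H:6]2C[C@H:3]12`.

That settles the connectivity. What is open is the energy. How high is the saddle point above the two free molecules? How does that number depend on the level named beside it?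

I fix the convention before any number: barriers are counted from the separated molecules; unless something else is named they are given in electronic energy, in the gas phase, at B3LYP-D3(BJ)/def2-SVP. All structures were optimised there, and the other levels are single points on them.

At the geometry's own level I take a 14.0 kcal/mol barrier in electronic energy above the separated molecules at B3LYP-D3(BJ)/def2-SVP in the gas phase. The step ends with a -56.0 kcal/mol reaction energy in electronic energy between the separate, relaxed molecules of the two sides at B3LYP-D3(BJ)/def2-SVP in the gas phase.

Next level, same structures. The calculation gives a 19.1 kcal/mol barrier in electronic energy above the separated molecules at M06-2X/def2-TZVP//B3LYP-D3(BJ)/def2-SVP in the gas phase. Against the starting value, in electronic energy in the gas phase, the change from B3LYP-D3(BJ)/def2-SVP to M06-2X/def2-TZVP//B3LYP-D3(BJ)/def2-SVP raises the barrier, counted from the separated molecules, by 5.0 kcal/mol. For the whole step I note a -54.0 kcal/mol reaction energy in electronic energy between the separate, relaxed molecules of the two sides at M06-2X/def2-TZVP//B3LYP-D3(BJ)/def2-SVP in the gas phase.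

Third level, again as a single point. Here I find a 19.6 kcal/mol barrier in electronic energy above the separated molecules at ωB97X-D/def2-TZVP//B3LYP-D3(BJ)/def2-SVP in the gas phase. The product side comes with a -57.4 kcal/mol reaction energy in electronic energy between the separate, relaxed molecules of the two sides at ωB97X-D/def2-TZVP//B3LYP-D3(BJ)/def2-SVP in the gas phase. What is the shift this time? In electronic energy in the gas phase, the change from B3LYP-D3(BJ)/def2-SVP to ωB97X-D/def2-TZVP//B3LYP-D3(BJ)/def2-SVP raises the barrier, counted from the separated molecules, by 5.6 kcal/mol.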